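In `[O-:1][NH+:12]=[CH2:13].C=[CH:2]C>>C=[C:2](C)[O:1][NH:12][CH3:13]`, two bonds form and one breaks, and this is the first reaction of the case discussed here. The new bonds are C13-H2 and C2-O1, and the bond that breaks is C2-H2. In `C[C:6](=O)[OH:10].N[CH:9]=[O:3]>>C[C:6](=O)[O:3][C@@H:9](N)[OH:10]`, the second reaction, two bonds form and one breaks as well. Its new bonds are O10-C9 and C6-O3, and the bond that breaks is C6-O10.

The left side of the opening drawing holds two molecules, a nitrone, `[O-:1][NH+:12]=[CH2:13]`, and propene, `C=[CH:2]C`. The nitrone is a chain of three heavy atoms: the methylene carbon C13, the nitrogen N12 and the oxygen O1. C13 and N12 are joined by a double bond, N12 carries one hydrogen and a formal positive charge, and O1 carries a formal negative charge and no other substituent. Propene has three carbons in a row: a terminal methylene carbon, then C2, then a methyl carbon. C2 stands at the inner end of the carbon-carbon double bond, and H2 is the one hydrogen that it carries. Among the atoms of propene, C2 and H2 alone take part in the bonds that change; the double bond and the methyl group stand unaltered in the product.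

Across the arrow, O1 takes the place on C2 that H2 held, and H2 ends up on C13. C13-N12 drops to a single bond. N12-O1 is drawn as a single bond on both sides. The product, `C=[C:2](C)[O:1][NH:12][CH3:13]`, is a neutral molecule with no formal charges left on N12 or O1. Read along its chain, C13 is now a methyl group on N12, N12 keeps its hydrogen and stands between that methyl group and O1, and O1 links N12 to C2. C2 keeps its methyl group and its double bond to the terminal methylene carbon. All heavy-atom links of the nitrone and of propene are still there, and C2-O1 is the single new link that ties the two molecules into one. What is new at the end is an oxygen on a carbon of the double bond and a methyl group on nitrogen. At the saddle point the reacting atoms form a ring of five atoms, running C2, O1, N12, C13, H2 and back to C2.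

The second reaction starts from acetic acid, `C[C:6](=O)[OH:10]`, and formamide, `N[CH:9]=[O:3]`. Acetic acid has a methyl group on its carboxyl carbon C6, and C6 bears a carbonyl oxygen and the hydroxyl oxygen O10. Formamide has a single carbon, C9, which bears one hydrogen and an amino group and is joined to O3 by a double bond. Neither molecule carries a formal charge. Across the arrow, O10 moves from C6 to C9 and takes its hydrogen along, and O3 goes over to C6. C9-O3 drops to a single bond. The product, `C[C:6](=O)[O:3][C@@H:9](N)[OH:10]`, keeps the methyl group and the carbonyl oxygen on C6. The single-bonded oxygen on C6 is now O3, where the acid had O10. C9 ends with four different substituents: its hydrogen, the amino group, the hydroxyl oxygen O10 and O3, and the drawing gives this carbon one definite configuration. What is new at the end is a stereocentre, and an acetyl group on the oxygen that came from formamide. At the saddle point the reacting atoms form a ring of four atoms, running C6, O10, C9, O3 and back to C6. All four members are heavy atoms, two carbons and two oxygens.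

Laid side by side, the two drawings share one outline. In the nitrone a carbon doubly bound to a heteroatom takes on a new partner, and the oxygen of the same molecule bonds to a carbon of the other molecule. Formamide does the same. In propene and in acetic acid, a carbon gives up one atom or group and receives that oxygen in its place. The outlines part at what travels: a lone hydrogen in one case, a hydroxyl group in the other. The double bond that drops to a single bond joins carbon to nitrogen in the nitrone and carbon to oxygen in formamide. The nitrone brings formal charges, and acetic acid and formamide bring none; propene carries its carbon-carbon double bond into the product, and acetic acid its carbonyl group; a stereocentre is drawn in the product from formamide alone. Counted off the drawings, the nitrone has three bonds to hydrogen and propene six, acetic acid has four and formamide three, and each product has as many as its two starting molecules.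

For the pair as a whole, in the first reaction a hydrogen is among the atoms whose bonds form or break, in the second reaction none is; both start from two molecules and end as one; the two are paired because their electronic barriers lie within 5.0 kcal/mol, their heavy atoms within three, they share no molecule and are not of one class.

All barriers here stand at ωB97M-V/def2-TZVP on geometries from B3LYP-D3(BJ)/def2-SVP in the gas phase; each barrier is counted from the separated molecules. Temperature 298.15 K; zero-point and thermal terms from a frequency calculation at B3LYP-D3(BJ)/def2-SVP. For the first reaction, in kcal/mol: 46.8 in electronic energy, 45.7 with zero-point energy, 45.0 as an enthalpy, 57.0 as a free energy (harmonic, 1 atm), 55.4 as a free energy (low modes after Grimme, 1 M). The second reaction's barrier in kcal/mol: electronic energy 47.0; with zero-point energy 48.0; enthalpy 47.0; free energy (harmonic, 1 atm) 60.5; free energy (low modes after Grimme, 1 M) 58.7. Moving the standard state from 1 atm to 1 M lowers both free-energy barriers by 1.9 kcal/mol at 298.15 K (RT ln 24.46): in each reaction two molecules become one saddle point. Apart from the standard state, the last step moves the first reaction's barrier by about +0.3 and the second's by about +0.2 kcal/mol: the low modes' treatment after Grimme.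

In electronic energy the two barriers lie within 1.0 kcal/mol of each other; in free energy (low modes after Grimme, 1 M) the second reaction's is the higher by 3.3 kcal/mol. Step by step, the first reaction's barrier less the second's changes by -2.1 with zero-point energy, by +0.3 on the way to enthalpy, by -1.5 on the way to free energy and by +0.2 kcal/mol in the last step: together -3.1 kcal/mol, from -0.2 kcal/mol in electronic energy to -3.3 kcal/mol in free energy (low modes after Grimme, 1 M); a plus raises the first reaction's barrier against the second's. No other step moves the gap as far as zero-point energy does; that step leads in 57 of every 100 pairs of this kind (a hydrogen at the changing bonds in one reaction alone; both from two molecules to one) drawn as this one is, computed alike, in which one step leads at all. Adding zero-point energy moves the first reaction's barrier by -1.1 and the second reaction's by +1.0 kcal/mol: the first reaction's step is the lower by 2.1 kcal/mol.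

In propene, C2-H2 breaks at the inner carbon of the double bond, the carbon that also carries the methyl group. Above 2,500 cm-1 the first reaction has nine modes in the two separate molecules and eight at the saddle point, the second seven and seven; in both the first count equals the number of bonds to hydrogen atoms; C2-H2, the one bond to hydrogen that breaks in the first reaction, stands beside one such mode that is missing at its saddle point; the second reaction has no bond to hydrogen that breaks and keeps every such mode. Each drawing holds its bonds to hydrogen and everything else besides, and in the calculation the modes above 2,500 cm-1 move the first reaction's barrier by -4.5 and the second's by +0.3 kcal/mol: the first reaction's part is the lower by 4.8 kcal/mol; all other modes together move the first's by +3.4 and the second's by +0.7 kcal/mol. For the pair at hand, where a hydrogen passes from propene to the nitrone carbon, as in 67 of 100 pairs of this kind, the reaction with a hydrogen among the atoms whose bonds form or break has the lower zero-point step; this share is counted over all pairs of the kind, and asks only which zero-point step is the lower. In the first reaction one stretch of a bond to hydrogen, a mode above 2,500 cm-1, is there in the two separate molecules and not at the saddle point: that of the bond that breaks; its zero-point energy comes off the barrier; of the 4.8 kcal/mol that the modes above 2,500 cm-1 put between the two zero-point steps, all other modes together take back 2.7 kcal/mol.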